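The bonds to be made and broken can be read from the reaction as drawn: `C1CC1[C:5]#[N+:1][O-:6].C1[CH:4]=[CH:8]1>>C1CC1[C:5]1=[N:1][O:6][C@H:8]2C[C@@H:4]12`. As drawn, from left to right, this step is a 1,3-dipolar cycloaddition of a nitrile oxide to an alkene. Two bonds form, C5-C4 and O6-C8, and no bond breaks outright. On the left stands a nitrile oxide, in which C5 is triply bonded to N1, N1 carries a formal positive charge and O6, attached to N1, carries a formal negative charge. C5 bears a cyclopropyl group. Its partner is cyclopropene, a three-membered carbon ring whose C4 and C8 each carry one hydrogen and are linked through a methylene carbon as well as by their double bond. On the right stands one neutral molecule, `C1CC1[C:5]1=[N:1][O:6][C@H:8]2C[C@@H:4]12`. C5-N1 drops to a double bond and C4-C8 drops to a single bond. The new five-membered ring runs through C5, N1, O6, C8 and C4, and it shares C4-C8 with the three-membered ring that came from cyclopropene. C4 and C8 are drawn as stereocentres. All energies are electronic energies in the gas phase; both levels are run on one set of geometries, from B3LYP-D3(BJ)/def2-SVP; each reaction energy is taken between the separate, relaxed molecules of the two sides. From B3LYP-D3(BJ)/def2-SVP to B3LYP-D3(BJ)/def2-TZVP this step's reaction energy goes from -69.0 kcal/mol to -64.7 kcal/mol: a shift of +4.3 kcal/mol. Over 1,539 counted steps of this class, the shift has a median of +4.4 kcal/mol, eight of ten from +3.3 kcal/mol to +5.6 kcal/mol; this step, one of those counted, lies inside that span. For a further step in this class, the class's rule gives its reaction energy at B3LYP-D3(BJ)/def2-TZVP as the one at B3LYP-D3(BJ)/def2-SVP plus 4.4 kcal/mol, allowing 1.2 kcal/mol, that span's farthest reach from its median; that margin is on the change of level alone. Worked on this step, -69.0 kcal/mol plus 4.4 kcal/mol makes -64.6 kcal/mol, against -64.7 kcal/mol at B3LYP-D3(BJ)/def2-TZVP; the difference, 0.1 kcal/mol, is inside the margin. This step's reaction energy is better taken from ωB97M-V/def2-TZVP, which on the same geometries gives -75.1 kcal/mol.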